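How high is the barrier of the step `C[BH-:6](C)[O+:2]=[C:9](c1ccoc1)C1CC1>>C[B:6](C)[O:2][C@H:9](c1ccoc1)C1CC1`, and from where and at which level of theory is it counted?

On the left, C9 carries a furan ring and a cyclopropane ring and is double-bonded to O2, which bears a positive formal charge. O2 is also bonded to B6, which bears a negative formal charge, two methyl groups and H6. On the right, no formal charges remain: the former H6 is bonded to C9, which keeps both rings, and O2 links C9 to B6, which keeps its two methyl groups. So H6-C9 forms, B6-H6 breaks, and C9-O2 drops to a single bond. The step drawn here, read from left to right, is a hydride shift from boron to carbon in the Lewis adduct of a borane and a carbonyl compound.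

Three questions are open. How high is the saddle point between the two ends? Does the answer change with the starting point of the count? What do other levels of theory give for the same structures?

Throughout, the level is ωB97M-V/def2-TZVP//B3LYP-D3(BJ)/def2-SVP in the gas phase, the energies are given in electronic energy and a barrier is counted from the reactant at its lowest located minimum, unless something else is named. For this step the calculation gives a 12.8 kcal/mol barrier at ωB97M-V/def2-TZVP//B3LYP-D3(BJ)/def2-SVP in the gas phase, in electronic energy, above the reactant at its lowest located minimum.

Now the starting point. The path that runs down from the saddle point ends in a minimum of its own, and that minimum is a second place to start the count. Taken from there, the same saddle point has an 8.4 kcal/mol barrier at ωB97M-V/def2-TZVP//B3LYP-D3(BJ)/def2-SVP in the gas phase, in electronic energy, above the minimum at the reactant end of the path.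

Next comes the level of theory. The barrier in electronic energy above the reactant at its lowest located minimum in the gas phase, always with the saddle point and the minima on both sides as optimised at B3LYP-D3(BJ)/def2-SVP, comes to 14.7 kcal/mol at B3LYP-D3(BJ)/def2-SVP, 16.4 kcal/mol at B3LYP/6-31G(d), 13.4 kcal/mol at ωB97X-D/6-311+G(d,p) and 12.8 kcal/mol at ωB97M-V/def2-TZVP. The move away from the geometry's own level can be stated directly: going from B3LYP-D3(BJ)/def2-SVP to B3LYP/6-31G(d)//B3LYP-D3(BJ)/def2-SVP, in electronic energy in the gas phase, raises the barrier, counted from the reactant at its lowest located minimum, by 1.7 kcal/mol. In the other direction, going from B3LYP-D3(BJ)/def2-SVP to ωB97X-D/6-311+G(d,p)//B3LYP-D3(BJ)/def2-SVP, in electronic energy in the gas phase, lowers the barrier, counted from the reactant at its lowest located minimum, by 1.3 kcal/mol.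

Where does the step lead, once the path has reached `CB(C)O[C@H](c1ccoc1)C1CC1`? The step has a reaction energy of -37.4 kcal/mol at B3LYP-D3(BJ)/def2-SVP in the gas phase, in electronic energy, between the minima at the two ends of the path. It also has a reaction energy of -40.1 kcal/mol at ωB97M-V/def2-TZVP//B3LYP-D3(BJ)/def2-SVP in the gas phase, in electronic energy, between the minima at the two ends of the path.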